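`CC(=O)OC[N+:9](=[CH2:5])[C-:7](C#N)[C:3](C)=[O:8]`

Three atoms frame this case. N9 carries a formal positive charge and an acetoxymethyl group, and it is double-bonded to the methylene end C5. N9 is also bonded to C7, which carries a formal negative charge, a cyano group and an acetyl group. The carbonyl carbon of that acetyl group is C3, and its carbonyl oxygen is O8. The step as drawn is `CC(=O)OC[N+:9](=[CH2:5])[C-:7](C#N)[C:3](C)=[O:8]>>CC(=O)OC[N:9]1[CH2:5][O:8][C:3](C)=[C:7]1C#N`. The step drawn here, read from left to right, is a ring closure of an acyl azomethine ylide to a 4-oxazoline.

The oxygen O8 reaches the methylene end, and C5-O8 forms. In the same step, C7-C3 rises to a double bond, N9-C5 drops to a single bond and C3-O8 drops to a single bond. The product is a neutral five-membered ring holding one nitrogen and one oxygen. How high is the climb to the saddle point of this closure? And what becomes of that figure when the kind of energy, the level or the medium changes?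

What follows is electronic energy at ωB97M-V/def2-TZVP on geometries from B3LYP-D3(BJ)/def2-SVP in the gas phase, with each barrier counted from the reactant at its lowest located minimum, wherever nothing else is named. The closure has a 3.6 kcal/mol barrier above the reactant at its lowest located minimum, in electronic energy at ωB97M-V/def2-TZVP//B3LYP-D3(BJ)/def2-SVP in the gas phase.

Now the vibrational terms enter, one kind of energy at a time. With zero-point energy included, the closure has a 3.8 kcal/mol barrier above the reactant at its lowest located minimum, in electronic energy with zero-point energy at ωB97M-V/def2-TZVP//B3LYP-D3(BJ)/def2-SVP in the gas phase. The enthalpy of activation is the enthalpy of the saddle point minus that of the reactant minimum, at a stated temperature. The closure has a 3.2 kcal/mol barrier above the reactant at its lowest located minimum, in enthalpy at ωB97M-V/def2-TZVP//B3LYP-D3(BJ)/def2-SVP in the gas phase. In free energy, the closure has a 4.9 kcal/mol barrier above the reactant at its lowest located minimum, in free energy (harmonic, 1 atm) at ωB97M-V/def2-TZVP//B3LYP-D3(BJ)/def2-SVP in the gas phase. For the same change of kind, going from electronic energy to free energy (harmonic, 1 atm) at B3LYP-D3(BJ)/def2-SVP in the gas phase raises the barrier, counted from the reactant at its lowest located minimum, by 1.3 kcal/mol. The treatment of low modes comes next, and the closure has a 4.5 kcal/mol barrier above the reactant at its lowest located minimum, in free energy (low modes after Grimme, 1 atm) at ωB97M-V/def2-TZVP//B3LYP-D3(BJ)/def2-SVP in the gas phase. For that change, going from electronic energy to free energy (low modes after Grimme, 1 atm) at B3LYP-D3(BJ)/def2-SVP in the gas phase moves the barrier, counted from the reactant at its lowest located minimum, by 0.9 kcal/mol: the two values count as about the same. The standard state comes last, and the closure has a 4.9 kcal/mol barrier above the reactant at its lowest located minimum, in free energy (harmonic, 1 M) at ωB97M-V/def2-TZVP//B3LYP-D3(BJ)/def2-SVP in the gas phase. With the low modes treated as before, the closure has a 4.5 kcal/mol barrier above the reactant at its lowest located minimum, in free energy (low modes after Grimme, 1 M) at ωB97M-V/def2-TZVP//B3LYP-D3(BJ)/def2-SVP in the gas phase.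

The structures now stay fixed while the method changes. Level after level on the same structures (the saddle point and the minima on both sides, from B3LYP-D3(BJ)/def2-SVP), the barrier in electronic energy above the reactant at its lowest located minimum in the gas phase reads 4.7 kcal/mol at B3LYP-D3(BJ)/def2-SVP, 5.2 kcal/mol at B3LYP-D3(BJ)/def2-TZVP, 5.7 kcal/mol at M06-2X/6-31G(d), 4.2 kcal/mol at ωB97X-D/6-311+G(d,p) and 3.6 kcal/mol at ωB97M-V/def2-TZVP. Against the geometry's own level, going from B3LYP-D3(BJ)/def2-SVP to B3LYP-D3(BJ)/def2-TZVP//B3LYP-D3(BJ)/def2-SVP, in electronic energy in the gas phase, moves the barrier, counted from the reactant at its lowest located minimum, by 0.5 kcal/mol: the two values count as about the same. In the same comparison, going from B3LYP-D3(BJ)/def2-SVP to ωB97X-D/6-311+G(d,p)//B3LYP-D3(BJ)/def2-SVP, in electronic energy in the gas phase, moves the barrier, counted from the reactant at its lowest located minimum, by 0.5 kcal/mol: the two values count as about the same.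

Solvent comes last. The barrier, counted from the reactant at its lowest located minimum, moves by 0.6 kcal/mol on the way from the gas phase into a conductor-like polarizable continuum model of acetonitrile, at B3LYP-D3(BJ)/def2-SVP, in electronic energy: the two values count as about the same. With the other continuum treatment of that solvent, the barrier, counted from the reactant at its lowest located minimum, moves by 0.1 kcal/mol on the way from the gas phase into the SMD (solvation model based on density) continuum model of acetonitrile, at B3LYP-D3(BJ)/def2-SVP, in electronic energy: the two values count as about the same. A second solvent comes next: the barrier, counted from the reactant at its lowest located minimum, moves by 0.3 kcal/mol on the way from the gas phase into a conductor-like polarizable continuum model of toluene, at B3LYP-D3(BJ)/def2-SVP, in electronic energy: the two values count as about the same. In its other continuum treatment, the barrier, counted from the reactant at its lowest located minimum, moves by 0.0 kcal/mol on the way from the gas phase into the SMD (solvation model based on density) continuum model of toluene, at B3LYP-D3(BJ)/def2-SVP, in electronic energy: the two values count as about the same.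

Where does the step lead? The closure has a reaction energy of -10.5 kcal/mol between the minima at the two ends of the path, in electronic energy at B3LYP-D3(BJ)/def2-SVP in the gas phase. The closure has a reaction energy of -16.2 kcal/mol between the minima at the two ends of the path, in electronic energy at ωB97M-V/def2-TZVP//B3LYP-D3(BJ)/def2-SVP in the gas phase.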